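What can be read off the drawings before any number is asked for? The methyl member is `C/[N:5]=[C:8](/C)[C:3](C)=[C:2](N)N`, the amino member `C/[N:5]=[C:8](/C)[C:3](N)=[C:2](N)N`. In each, C2 carries two amino groups, N5 a methyl group, C8 a methyl group. The one group that varies sits on C3. C3 takes no part in the new bond, but it is the neighbour of C2, and C2 is one of the two atoms that become bonded. The ring that closes has four atoms: C2-N5 forms, C2-C3 drops to a single bond, C8-N5 drops to a single bond, and between C3 and C8 a double bond is drawn in the product, `CC1=C(C)C(N)(N)N1C` or `CC1=C(N)C(N)(N)N1C`.

What would one guess from that alone? The forecaster reasoned that an amino group on C3 pushes against the two amino groups on C2 through the shared double bond. It reasoned that a methyl group would not do this to the same degree. The forecaster argued that ring closure should end this rivalry, so that the amino group on C3 could conjugate with the new double bond. The amino member was thus expected to gain the greater relief at the transition state.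

Which energies are meant has to be fixed before any is quoted: what follows is electronic energy at B3LYP-D3/TZVP in the gas phase wherever nothing else is named, with each barrier counted from the reactant as the data set optimised it on its own. The energies are the RGD1 data set's own, at B3LYP-D3/TZVP; the set assigned each saddle point to its reaction with a trained classifier and reports no path followed from any of them at a DFT level; bond orders and charges are ours, at B3LYP-D3(BJ)/def2-SVP on the data set's geometries.

How far apart do the two climbs stand? For the two barriers the calculation finds that the barrier in electronic energy at B3LYP-D3/TZVP in the gas phase (above the reactant as the data set optimised it on its own) of the amino member and that of the methyl member lie 0.6 kcal/mol apart, which counts as about the same. On the two barriers side by side: the blind forecast that the amino member would have the lower barrier does not hold: the barrier in electronic energy at B3LYP-D3/TZVP in the gas phase (above the reactant as the data set optimised it on its own) for the methyl member, 43.7 kcal/mol, and that for the amino member, 43.1 kcal/mol, are about the same.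

What does the saddle point look like in each member? The varied group stands beside C2. The bond to ask about is C2-N5, and for it the calculation finds that C2-N5 at the transition state of the methyl member, 2.34 Å, and that bond at the transition state of the amino member, 2.31 Å, are about the same. A word on position needs its convention: bond orders are Wiberg bond orders in the IAO basis, at B3LYP-D3(BJ)/def2-SVP on the data set's geometries. By that measure the transition state is early in both members.

What remains to be known is the product side, where the calculation finds that the reaction energy in electronic energy at B3LYP-D3/TZVP in the gas phase (between the molecules of the two sides, each as the data set optimised it on its own) for the amino member, 22.6 kcal/mol, is higher than that for the methyl member, 20.7 kcal/mol.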